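The hydrogen member is drawn as `[CH2:7]=[N+:9]=[N-:8].CC(C)[C:4]#[CH:5]>>CC(C)[C:4]1=[CH:5][N:8]=[N:9][CH2:7]1`, and the methoxycarbonyl member as `COC(=O)[CH:7]=[N+:9]=[N-:8].CC(C)[C:4]#[CH:5]>>COC(=O)[C@@H:7]1[N:9]=[N:8][CH:5]=[C:4]1C(C)C`.

The pair shown is made of two reactions of a single class: from left to right as drawn, a 1,3-dipolar cycloaddition of a diazo compound to an alkyne each time.

A single group separates the two reactions: one of the two hydrogens on C7 of the hydrogen member is a methoxycarbonyl group in the methoxycarbonyl member. Each left-hand side holds two molecules. One is the diazo compound, with its chain C7, N9, N8, in which N9 carries a positive and N8 a negative formal charge: diazomethane in the hydrogen member, methyl diazoacetate in the methoxycarbonyl member. The other, the same in both, is a terminal alkyne with an isopropyl group on C4 and its hydrogen on C5. Each right-hand side holds one molecule, a five-membered ring of C4, C5, N8, N9 and C7. The right-hand side has two bonds that the left-hand side lacks, C7-C4 and N8-C5. C7-N9 drops to a single bond, C4-C5 drops to a double bond, and the formal charges on N9 and N8 are gone. The changed group stands on C7 on each side, an atom whose bonds change: on the left on the terminal carbon of the diazo chain, on the right on the ring carbon between N9 and C4.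

A reaction energy is, for both members, the difference between the separate, relaxed molecules of the two sides, left-hand side subtracted from right-hand side; neither the level nor the medium changes: each number is a reaction energy at B3LYP-D3(BJ)/def2-SVP in the gas phase; a difference of 1.0 kcal/mol or less is too close to call; above that, the lower reaction energy is the more negative or less positive one; reactants and products keep the structures optimised at B3LYP-D3(BJ)/def2-SVP, where their harmonic frequencies are computed as well; each free energy is that of ideal gases at 1 atm and 298.15 K; both reactions join two molecules into one; the entropy lost with the free motion of two molecules enters only the free energy, with a plus sign.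

The hydrogen member's reaction energy in electronic energy amounts to -54.2 kcal/mol, the methoxycarbonyl member's to -46.4 kcal/mol; the difference comes to 7.8 kcal/mol, and the lower value belongs to the hydrogen member.

For the reaction energy in free energy the calculation returns -36.7 kcal/mol for the hydrogen member and -28.5 kcal/mol for the methoxycarbonyl member; the difference comes to 8.2 kcal/mol, and the lower value belongs to the hydrogen member.

On paper, the methoxycarbonyl member's reaction forwards and the hydrogen member's backwards add up to an exchange, whose energy is the methoxycarbonyl member's reaction energy less the hydrogen member's.

The shifts from electronic energy to free energy are +17.5 kcal/mol (the hydrogen member) and +17.9 kcal/mol (the methoxycarbonyl member); the difference between the two changes by 0.4 kcal/mol, from +7.8 kcal/mol to +8.2 kcal/mol.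

The count for this class covers 329 pairs built from 315 reactions: a reaction energy shifts by 17.5 kcal/mol in the median, a difference by 0.5 kcal/mol (sizes only); eight in ten differences change by 1.3 kcal/mol at most; a lower member is named in electronic energy in 261 pairs; in free energy that member stays lower in 231, gives way in none, and the call is too close in 30; that count includes this pair.

If a further pair from the class is to be judged, no correction is applied: the difference in electronic energy is taken over in free energy, and eight times out of ten that misses by 1.3 kcal/mol or less; of the 261 ranked pairs the ranking survives in 231; one reaction energy alone shifts by 17.5 kcal/mol in the median, at least double the 0.5 kcal/mol of a difference; the 1.3 kcal/mol reflects how the differences scatter, not how accurate the harmonic treatment is.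

In this pair the difference changes by 0.4 kcal/mol, within the rule's 1.3 kcal/mol; the hydrogen member stays the lower member, in electronic energy and in free energy.

How often such an estimate holds was counted on some computed cases of the class; for further cases it may hold less often.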